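`C/[CH:8]=[N+:4](/C)[O-:5].C[C:2](C1OCCO1)=[CH2:7]`

Two new bonds have to be made here, C8-C2 and O5-C7, and the drawing of the step is `C/[CH:8]=[N+:4](/C)[O-:5].C[C:2](C1OCCO1)=[CH2:7]>>C[C@@H:8]1[N:4](C)[O:5][CH2:7][C@@:2]1(C)C1OCCO1`. On the nitrone side, `C/[CH:8]=[N+:4](/C)[O-:5]`, C8 carries a methyl group and a hydrogen and is double-bonded to N4; N4 carries the second methyl group and the positive charge; O5 is bonded to N4 and carries the negative charge. On the alkene side, `C[C:2](C1OCCO1)=[CH2:7]`, C7 is the bare methylene end, and C2 carries a methyl group and a five-membered ring with two oxygens in it. That ring stays as drawn on both sides of the arrow. C8-N4 drops to a single bond, and C2-C7 drops to a single bond as well. In the product, `C[C@@H:8]1[N:4](C)[O:5][CH2:7][C@@:2]1(C)C1OCCO1`, the atoms C8, N4, O5, C7 and C2 make up a new five-membered ring, with N4 bonded to O5, C8 joined to C2 and C7 joined to O5. The two formal charges of the nitrone are gone in the product.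

The step drawn here, read from left to right, is a 1,3-dipolar cycloaddition of a nitrone to an alkene.

What a chemist planning this ring wants from the calculation is what the step costs and how the two new bonds develop. Here the level is B3LYP-D3(BJ)/def2-SVP in the gas phase, energies are told in electronic energy and a barrier is measured from the complex of the two partners, save where something else is named. Bond orders are Wiberg bond orders in the IAO basis and charges are IAO charges.

Keep an eye on the two pairs of atoms, C8 with C2 and O5 with C7: 51% of the way along the stretch of the path in which the bonds change, the electronic energy at B3LYP-D3(BJ)/def2-SVP in the gas phase lies 19.9 kcal/mol above the complex of the two partners; C8-C2 measures 2.23 Å (bond order 0.36), O5-C7 measures 2.05 Å (0.39). Where does the transition state lie? The transition state comes at 52% of the stretch of the path in which the bonds change. How far have the bond changes come there? Judged by how far the bond changes have come at the transition state, 41% on average (under 40% early, over 60% late), the transition state is central; the per cent of the stretch says where it lies on the way, which is another measure. For the cost, the step has a barrier that comes to 19.9 kcal/mol in electronic energy above the complex of the two partners at B3LYP-D3(BJ)/def2-SVP in the gas phase. Beside it stands a barrier that comes to 23.8 kcal/mol in electronic energy above the complex of the two partners at ωB97M-V/def2-TZVP//B3LYP-D3(BJ)/def2-SVP in the gas phase.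

Which of the new bonds, C8-C2 or O5-C7, has come further at the transition state? At the transition state, O5-C7 and C8-C2 are about equally far along. And do the two change together or one after the other? Along the path O5-C7 and C8-C2 change together. The path runs in one stage.

Back to the same atoms, C8 with C2 and O5 with C7: 96% of the way along the stretch of the path in which the bonds change, the electronic energy at B3LYP-D3(BJ)/def2-SVP in the gas phase lies 6.1 kcal/mol below the complex of the two partners; C8-C2 measures 1.72 Å (bond order 0.87), O5-C7 measures 1.55 Å (0.89). At 96% of that stretch the path is not yet at its end: the energy there lies 11.2 kcal/mol above the minimum at the product end of the path. The calculation gives a reaction energy of -17.3 kcal/mol in electronic energy between the minima at the two ends of the path at B3LYP-D3(BJ)/def2-SVP in the gas phase.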